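Groups on or next to the reacting atoms, straight off the drawing: `CO/[CH:7]=[CH:1]/COC/[CH:3]=[CH:8]/[C:9](Cl)=[CH2:6]>>CO[C@@H:7]1[CH2:6][C:9](Cl)=[CH:8][C@@H:3]2COC[C@H:1]21`. C7 carries a methoxy group and a double bond to C1. C1 carries one end of a tether, which runs through a methylene, the ether oxygen and a second methylene and ends on C3. C3 has a double bond to C8, C8 has a single bond to C9, and C9 carries the chlorine and a double bond to C6, a methylene end. The step drawn here, read from left to right, is an intramolecular Diels-Alder reaction.

Reading the two sides of the drawing against each other: two bonds form, C6-C7 and C3-C1. C7-C1 drops to a single bond, C6-C9 and C8-C3 each drop to a single bond, and C9-C8 rises to a double bond. The product as drawn has a six-membered ring of carbons, with the chlorine on C9 and the methoxy group on C7, and this ring shares C3-C1 with a five-membered ring that holds the ether oxygen.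

The saddle point and the minima on both sides were optimised at B3LYP-D3(BJ)/def2-SVP. The saddle point has a trans ring fusion, where the two rings meet at a reacting carbon-carbon bond. Every other level below is a single point on that set of structures.

How high is the barrier at the optimisation's level? What number does each of the other levels give for this saddle point and these minima? How far does each number differ from the one at the optimisation's level? And what is the reaction energy at each level?

Here the level is B3LYP-D3(BJ)/def2-SVP in the gas phase, energies are told in electronic energy and a barrier is measured from the reactant at its lowest located minimum, save where something else is named. The step faces a barrier that comes to 29.0 kcal/mol above the reactant at its lowest located minimum, in electronic energy at B3LYP-D3(BJ)/def2-SVP in the gas phase. Among the single points, the calculation starts with a barrier that comes to 36.0 kcal/mol above the reactant at its lowest located minimum, in electronic energy at B3LYP/6-31G(d)//B3LYP-D3(BJ)/def2-SVP in the gas phase. Turning to the next functional, there stands a barrier that comes to 31.7 kcal/mol above the reactant at its lowest located minimum, in electronic energy at M06-2X/6-31G(d)//B3LYP-D3(BJ)/def2-SVP in the gas phase. That functional with its other basis set brings a barrier that comes to 33.1 kcal/mol above the reactant at its lowest located minimum, in electronic energy at M06-2X/6-311+G(d,p)//B3LYP-D3(BJ)/def2-SVP in the gas phase. Then comes a barrier that comes to 28.9 kcal/mol above the reactant at its lowest located minimum, in electronic energy at PBE0-D3(BJ)/def2-TZVP//B3LYP-D3(BJ)/def2-SVP in the gas phase. The last single point gives a barrier that comes to 35.1 kcal/mol above the reactant at its lowest located minimum, in electronic energy at ωB97X-D/def2-TZVP//B3LYP-D3(BJ)/def2-SVP in the gas phase.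

Now the reaction energies. The optimisation's level brings a -28.6 kcal/mol reaction energy between the reactant and the product, each at its lowest located minimum, in electronic energy at B3LYP-D3(BJ)/def2-SVP in the gas phase, and the first single point brings a -25.0 kcal/mol reaction energy between the reactant and the product, each at its lowest located minimum, in electronic energy at B3LYP/6-31G(d)//B3LYP-D3(BJ)/def2-SVP in the gas phase. The two levels that share a functional come out with a -35.3 kcal/mol reaction energy between the reactant and the product, each at its lowest located minimum, in electronic energy at M06-2X/6-31G(d)//B3LYP-D3(BJ)/def2-SVP in the gas phase and a -31.5 kcal/mol reaction energy between the reactant and the product, each at its lowest located minimum, in electronic energy at M06-2X/6-311+G(d,p)//B3LYP-D3(BJ)/def2-SVP in the gas phase. The two remaining levels come out with a -35.0 kcal/mol reaction energy between the reactant and the product, each at its lowest located minimum, in electronic energy at PBE0-D3(BJ)/def2-TZVP//B3LYP-D3(BJ)/def2-SVP in the gas phase and a -32.2 kcal/mol reaction energy between the reactant and the product, each at its lowest located minimum, in electronic energy at ωB97X-D/def2-TZVP//B3LYP-D3(BJ)/def2-SVP in the gas phase.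

Now each barrier beside the one at the optimisation's level, in the same order. To begin, set against B3LYP-D3(BJ)/def2-SVP, B3LYP/6-31G(d)//B3LYP-D3(BJ)/def2-SVP raises the barrier, counted from the reactant at its lowest located minimum, by 7.0 kcal/mol; both barriers are in electronic energy in the gas phase. Next, set against B3LYP-D3(BJ)/def2-SVP, M06-2X/6-31G(d)//B3LYP-D3(BJ)/def2-SVP raises the barrier, counted from the reactant at its lowest located minimum, by 2.7 kcal/mol; both barriers are in electronic energy in the gas phase. Then set against B3LYP-D3(BJ)/def2-SVP, M06-2X/6-311+G(d,p)//B3LYP-D3(BJ)/def2-SVP raises the barrier, counted from the reactant at its lowest located minimum, by 4.1 kcal/mol; both barriers are in electronic energy in the gas phase. After that, set against B3LYP-D3(BJ)/def2-SVP, PBE0-D3(BJ)/def2-TZVP//B3LYP-D3(BJ)/def2-SVP moves the barrier, counted from the reactant at its lowest located minimum, by 0.1 kcal/mol: the two values count as about the same; both barriers are in electronic energy in the gas phase. And for the last single point, set against B3LYP-D3(BJ)/def2-SVP, ωB97X-D/def2-TZVP//B3LYP-D3(BJ)/def2-SVP raises the barrier, counted from the reactant at its lowest located minimum, by 6.1 kcal/mol; both barriers are in electronic energy in the gas phase.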